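The bonds to be made and broken are named by the atom labels of `CC(C)(C)Oc1cc[c:9]([N:4]=[N+:1]=[N-:6])[n:8]c1>>CC(C)(C)Oc1cc[c:9]2[n:4][n:1][n:6][n:8]2c1`. The step drawn here, read from left to right, is an azide-tetrazole ring closure. N8-N6 is the new bond on the product side, and the drawing shows no bond gone between labelled atoms. The reactant is a pyridine ring bearing two substituents: an azide group and a tert-butoxy group. C9 is the ring carbon next to the ring nitrogen N8, and it carries the azide group through N4. The azide chain runs from N4 through N1 to the end atom N6, with a formal positive charge on N1 and a formal negative charge on N6. The oxygen of the tert-butoxy group stands on the ring carbon separated from N8 by one ring carbon. The product is a fused bicycle drawn without formal charges: a five-membered tetrazole ring of C9, N4, N1, N6 and N8, with one carbon and four nitrogen atoms, shares the atoms C9 and N8 with the six-membered ring, which bears the tert-butoxy group. In the reactant N8 has two neighbours, both in the ring; in the product it has three: C9, N6 and a ring carbon. Electronic energies in the gas phase are used throughout; both levels are run on one set of geometries, from B3LYP-D3(BJ)/def2-SVP; a reaction energy is the difference between the reactant and the product, each at its lowest located minimum. This step's reaction energy reads 2.3 kcal/mol at B3LYP/def2-SVP and 1.5 kcal/mol at B3LYP-D3(BJ)/def2-SVP; that is a shift of -0.8 kcal/mol. Among the 401 steps counted for this class, the median shift is -0.8 kcal/mol, with eight of ten between -1.2 kcal/mol and -0.3 kcal/mol; among those counted, this step lies inside that span. For a further step in this class, take 0.8 kcal/mol off its reaction energy at B3LYP/def2-SVP to estimate the one at B3LYP-D3(BJ)/def2-SVP; 0.5 kcal/mol is the margin, as far as that span reaches from the median; that margin is on the change of level alone. Worked on this step, 2.3 kcal/mol less 0.8 kcal/mol makes 1.5 kcal/mol: the value at B3LYP-D3(BJ)/def2-SVP, to the tenth. This step's reaction energy is better taken from ωB97M-V/def2-TZVP, which on the same geometries gives -4.3 kcal/mol. In electronic energy the step is therefore downhill, not uphill.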